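In `[H]/N=[CH:9]/[CH2:5][NH2:1].[H]/[N:3]=[CH:4]/NC>>[NH:1]=[CH2:5].[H]/N=[CH:9]/[CH:4](NC)[NH2:3]` the bonds to be made are C4-C9 and N3-H1, and those to be broken are C5-C9 and N1-H1. A carbon-carbon bond forms, a hydrogen-nitrogen bond forms, a carbon-carbon bond breaks, a hydrogen-nitrogen bond breaks, a carbon-nitrogen single bond becomes a double bond and a carbon-nitrogen double bond becomes a single bond: this step and the other members of its class, steps that start from two molecules, taken from a public data set and computed anew, share this pattern of bonds. The class takes in which changing bonds share an atom and leaves out all else in a structure; in size the members go up to 10 non-hydrogen atoms.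

One molecule, `[H]/N=[CH:9]/[CH2:5][NH2:1]`, has a chain of two carbons: C9 is an imine carbon with one hydrogen and a double bond to an unlabelled nitrogen that carries a hydrogen of its own, and C5 is a methylene carbon joined to C9 and to the amino nitrogen N1, which holds H1 and one further hydrogen. The other molecule, `[H]/[N:3]=[CH:4]/NC`, has C4 bearing one hydrogen, a methylamino group and a double bond to N3, and N3 carries one hydrogen. C5-C9 breaks, and C9 is bound to C4 through the new bond C4-C9. N1-H1 breaks, and the former H1 is bound to N3 through the new bond N3-H1. C5-N1 rises to a double bond, and C4-N3 drops to a single bond. At the saddle point the reacting atoms form a ring of six atoms: C9, C5, N1, H1, N3 and C4. One product is `[CH2:5]=[NH:1]`, with two hydrogens on C5 and one on N1. In the other, `[H]/N=[CH:9]/[CH:4]([NH2:3])NC`, C4 bears a hydrogen, the methylamino group, C9 and the amino nitrogen N3 with its two hydrogens.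

In this class two molecules meet at the saddle point; level, geometries and harmonic frequencies: B3LYP-D3(BJ)/def2-SVP; ideal gases, 298.15 K, 1 atm each; barriers count from the separated molecules. The Gibbs free energy of activation is the electronic barrier plus the changes in zero-point energy and thermal enthalpy, plus the entropy term, which is minus the temperature times the change in entropy. The electronic barrier of this step, 57.2 kcal/mol, becomes 68.7 kcal/mol in free energy: the correction amounts to +11.5 kcal/mol. By itself the entropy term is +13.1 kcal/mol: two molecules that moved freely are one unit at the saddle point, and that motion is now vibration. In the 91 steps counted for this class the median correction is +10.5 kcal/mol, four in five from +8.4 kcal/mol to +11.7 kcal/mol; this step's correction lies inside that range. A margin of 2.1 kcal/mol around the electronic barrier plus 10.5 kcal/mol took in at least four in five of these steps: keep it for a further step. Tried on this step: 57.2 kcal/mol and 10.5 kcal/mol add up to 67.7 kcal/mol; the calculation gives 68.7 kcal/mol: 1.0 kcal/mol off, inside the margin. B3LYP-D3(BJ)/def2-SVP puts this step's electronic barrier too low: on the same geometries ωB97M-V/def2-TZVP gives 67.7 kcal/mol.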